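Two bonds have to be made in `C=C[C:7]#[N+:9][O-:1].FC(F)(F)[C:4]#[C:8]C(F)(F)F>>C=C[c:7]1[n:9][o:1][c:8](C(F)(F)F)[c:4]1C(F)(F)F`: C7-C4 and O1-C8. Trust only what the drawing shows. On the left, C7 carries the vinyl group and is triply bonded to N9; N9 bears a formal positive charge and is bonded to O1, which bears a formal negative charge. In the other partner, C4 and C8 are joined by a triple bond, and each of these two carbons carries a trifluoromethyl group. On the right, O1, N9, C7, C4 and C8 stand in a five-membered ring, and the formal charges are gone. The vinyl group stays on C7, and the trifluoromethyl groups stay on C4 and C8.

Count who brings what: O1, N9 and C7 come from one partner, C4 and C8 from the other. The partners are joined at two places, C7 to C4 and O1 to C8. N9 gains no new neighbour: it is bonded to C7 and O1 on both sides. C7-N9 and C4-C8 are drawn as triple bonds on the left and as ring bonds on the right, and N9-O1 is a ring bond as well. The two ends of the alkyne are alike, so only one ring can come out of this pairing.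

The step drawn here, read from left to right, is a 1,3-dipolar cycloaddition of a nitrile oxide to an alkyne.

A number means little until its terms are fixed. Energies are given in electronic energy at B3LYP-D3(BJ)/def2-SVP in the gas phase and a barrier is counted from the complex of the two partners, unless something else is named. By bond order is meant the Wiberg bond order in the IAO basis, by charge the IAO charge.

How far apart do C7 and C4 stand, and O1 and C8? Once 26% of the stretch of the path in which the bonds change lies behind, the electronic energy at B3LYP-D3(BJ)/def2-SVP in the gas phase has come to 12.1 kcal/mol above the complex of the two partners; C7-C4 measures 2.34 Å (bond order 0.20), O1-C8 measures 2.25 Å (0.19).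

Where does the transition state lie? The transition state is reached at 29% of the stretch of the path in which the bonds change.

And is it early or late? Early or late is judged here by the bond orders: on average the two forming bonds have come 19% of their way at the transition state (early under 40%, late over 60%), which makes it early; the place on the way, in per cent of the stretch, is a second measure.

How high is the pass, and does one method alone vouch for it? The calculation gives a 12.3 kcal/mol barrier at B3LYP-D3(BJ)/def2-SVP in the gas phase, in electronic energy, above the complex of the two partners. Beside it stands a 13.9 kcal/mol barrier at ωB97M-V/def2-TZVP//B3LYP-D3(BJ)/def2-SVP in the gas phase, in electronic energy, above the complex of the two partners.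

Along the path the bonds change in one stage.

What have C7-C4 and O1-C8 become further along the path? Once 75% of the stretch of the path in which the bonds change lies behind, the electronic energy at B3LYP-D3(BJ)/def2-SVP in the gas phase has come to 23.3 kcal/mol below the complex of the two partners; C7-C4 measures 1.72 Å (bond order 0.92), O1-C8 measures 1.72 Å (0.81).

Take care: at 75% of that stretch the path is not yet at its end: the energy there lies 54.3 kcal/mol above the minimum at the product end of the path. The step carries a reaction energy of -77.6 kcal/mol at B3LYP-D3(BJ)/def2-SVP in the gas phase, in electronic energy, between the minima at the two ends of the path.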